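How high is the climb when the end oxygen of a carbon-oxygen-oxygen chain bonds back onto its own carbon? Here is the step as drawn: `CC1(CC#N)C[C:2](=[O+:3][O-:6])C1>>CC1(CC#N)C[C:2]2(C1)[O:3][O:6]2`.

As drawn, from left to right, this step is a closure of a carbonyl oxide to a dioxirane.

Start with what you can read off the drawing. The reactant holds a four-membered carbon ring. C2 is a member of that ring and carries a double bond to O3, which has a formal plus charge, while O6 has a formal minus charge. The ring carbon across from C2 bears a methyl group and a methylene that ends in the cyano group. Neither group sits on a reacting atom. What must change? C2-O6 forms, and C2-O3 drops to a single bond. The formal charges vanish, and the product gains a three-membered ring of one carbon and two oxygens.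

So you have three questions. How far along are these bonds at the transition state? What happens to the charges on the two atoms that join? And what does the step cost?

Take the bonds now: by bond order is meant the Wiberg bond order in the IAO basis, by charge the IAO charge, at B3LYP-D3(BJ)/def2-SVP. At the saddle point, the optimised structure has C2-O6 measuring 1.97 Å at the transition state and C2-O6 with a bond order of 0.38. Set that length beside C2-O6 measuring 1.38 Å at the product end of the path. In the calculation, C2-O6 has covered 12% of the way to its product bond order at the transition state. The other bond, meanwhile, stands at C2-O3 with a bond order of 1.38. Where does that place the saddle point on the path? Here, the transition state is early, and along the path the bonds change in one stage.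

What about the charges? You begin with 0.30 e on C2 at the reactant end of the path and -0.45 e on O6. The saddle point then carries 0.42 e on C2 at the transition state and -0.42 e on O6.

Now the cost. For the energies, here the level is ωB97M-V/def2-TZVP//B3LYP-D3(BJ)/def2-SVP in the gas phase, energies are told in electronic energy and a barrier is measured from the reactant at its lowest located minimum, save where something else is named. The calculation gives a barrier of 17.0 kcal/mol above the reactant at its lowest located minimum, in electronic energy at ωB97M-V/def2-TZVP//B3LYP-D3(BJ)/def2-SVP in the gas phase. And where does the step end? It closes with a reaction energy that comes to -26.1 kcal/mol between the reactant and the product, each at its lowest located minimum, in electronic energy at ωB97M-V/def2-TZVP//B3LYP-D3(BJ)/def2-SVP in the gas phase.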